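In the drawn reaction, `C[C@H:8]1[CH:2]=[C:5](C(=O)C(F)(F)F)[CH2:7][S:9]1(=O)=O>>C/[CH:8]=[CH:2]/[C:5](C(=O)C(F)(F)F)=[CH2:7].O=[S:9]=O`, the sulfur S9 carries two oxygen atoms and is bonded to C7 and C8; C8 bears a methyl group and one hydrogen and is a stereocentre, while C7 bears two hydrogens. As drawn, from left to right, this step is a cheletropic loss of sulfur dioxide from a 3-sulfolene to a diene. The reactant `C[C@H:8]1[CH:2]=[C:5](C(=O)C(F)(F)F)[CH2:7][S:9]1(=O)=O` is a five-membered ring of one sulfur atom and four carbon atoms. Its one carbon-carbon double bond joins C2 and C5, and C5 also carries a carbonyl group whose other partner is a trifluoromethyl group. On the product side stand two separate molecules. One is the open-chain diene `[CH2:7]=[C:5](/[CH:2]=[CH:8]/C)C(=O)C(F)(F)F`, with the carbon backbone C8, C2, C5, C7. The other is sulfur dioxide, `O=[S:9]=O`, which holds S9 and both of its oxygen atoms. The bonds C8-S9 and C7-S9 break, and no new bond joins two atoms that were apart in the reactant. C8-C2 rises to a double bond, drawn with the methyl group and C5 trans across it. C5-C7 rises to a double bond, with C7 now a methylene end. C2-C5 drops to a single bond. The energies are electronic, in the gas phase; the two levels differ in how the energy is computed, not in the structures: the geometries are those of B3LYP-D3(BJ)/def2-SVP; by reaction energy is meant the difference between the separate, relaxed molecules of the two sides. This step's reaction energy reads 10.5 kcal/mol at B3LYP-D3(BJ)/def2-SVP and 14.8 kcal/mol at B3LYP-D3(BJ)/def2-TZVP: a shift of +4.3 kcal/mol. Within the class, over 493 counted steps, the median shift is +4.1 kcal/mol, with eight of ten between +2.3 kcal/mol and +5.6 kcal/mol; this step, one of those counted, lies inside that span. Given a further step of the class, the reaction energy at B3LYP-D3(BJ)/def2-TZVP is estimated as the one at B3LYP-D3(BJ)/def2-SVP plus 4.1 kcal/mol, with a margin of 1.8 kcal/mol, as far as that span reaches from the median; the margin is on the shift between the two levels alone, not on how accurate either level is. Applied to this step, the rule turns 10.5 kcal/mol into 14.6 kcal/mol (plus 4.1 kcal/mol); the value computed at B3LYP-D3(BJ)/def2-TZVP is 14.8 kcal/mol, a gap of 0.2 kcal/mol, inside the margin.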